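`ClC(Cl)(Cl)[C:9]([O:3][C@H:1](C1CCCC1)[CH:7]=[CH2:5])=[NH:8]`

A: The first thing the forecaster thought on seeing the structures was that the trichloromethyl group on C9 should matter. Here they are: `ClC(Cl)(Cl)[C:9]([O:3][C@H:1](C1CCCC1)[CH:7]=[CH2:5])=[NH:8]>>ClC(Cl)(Cl)[C:9](=[O:3])[NH:8][CH2:5]/[CH:7]=[CH:1]\C1CCCC1`.

A: The step drawn here, read from left to right, is a [3,3]-sigmatropic rearrangement of an allylic imidate to an amide (the Overman type).

B: Walk me through the atoms before anything else. What is joined to what?

A: C9 carries the trichloromethyl group, O3 and N8. O3 is joined to C1, and C1 also bears the cyclopentyl ring and C7. C7 is doubly bonded to the terminal carbon C5.

B: And what has to change on the way to the product?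

A: N8-C5 forms and O3-C1 breaks. C9-O3 rises to a double bond while N8-C9 drops to a single bond. C1-C7 rises to a double bond while C7-C5 drops to a single bond. The reacting atoms form a ring of six atoms, a chair at the transition state.

B: What did the forecaster make of that group on C9?

A: The forecaster reasoned that the group would pull electron density from C9. That pull should weaken the carbon-oxygen bond of the ester-like linkage. It should also lower the barrier below that of a plain imidate.

B: And the position of the transition state along the path?

A: The forecaster reasoned that a carbonyl bonded to nitrogen should be much more stable than the imino-ether arrangement. The conversion would then run strongly downhill. The forecaster concluded that the transition state should not be late. The forecaster pictured an electron-rich nitrogen attacking C5 and a polarized carbon-oxygen bond stretching. Both changing bonds would be moderately extended and fairly balanced, and the transition state was expected to be central.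

B: Now the calculation. Start with the bond being made.

A: The saddle point has N8-C5 measuring 2.25 Å at the transition state; the forecast of 2.10 Å for N8-C5 came out 0.15 Å too short, which counts as a hit. The path closes with N8-C5 measuring 1.45 Å at the product end of the path.

B: And the bond being broken?

A: The path opens with O3-C1 measuring 1.44 Å at the reactant end of the path. Next comes O3-C1 measuring 2.02 Å at the transition state. The forecast of 1.95 Å for O3-C1 came out 0.07 Å too short, which counts as a hit.

B: Then the look of the transition state.

A: By bond order is meant the Wiberg bond order in the IAO basis, by charge the IAO charge, at B3LYP-D3(BJ)/def2-SVP. The saddle point carries N8-C5 with a bond order of 0.27 at the transition state and O3-C1 with a bond order of 0.34. N8-C5 stands at 27% of its change in bond order, and O3-C1 stands at 62% of its change in bond order. By this measure, the two bonds are less balanced than the forecaster expected. The two forming and breaking bonds have made 44% of their change in bond order on average. The blind forecast that the transition state would be central holds: the transition state is central.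

B: Which of the two runs ahead, and does the path break into stages?

A: At the transition state, O3-C1 is further along than N8-C5. The path has a single stage.

B: What of the other bonds around the ring?

A: The carbon pair shows C1-C7 with a bond order of 1.35 at the transition state beside C7-C5 with a bond order of 1.57. The pair at C9 shows C9-O3 with a bond order of 1.40 beside N8-C9 with a bond order of 1.58.

B: And the charges at O3 and C5?

A: At O3 the path opens with O3 with a charge of -0.33 e at the reactant end of the path, and then comes O3 with a charge of -0.45 e at the transition state. At C5 the path opens with C5 with a charge of -0.29 e at the reactant end of the path, and then comes C5 with a charge of -0.15 e at the transition state.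

B: That leaves the energies.

A: Unless something else is named, an energy here is a free energy (harmonic, 1 atm) at PBE0-D3(BJ)/def2-TZVP on geometries from B3LYP-D3(BJ)/def2-SVP in the gas phase, and a barrier is counted from the reactant at its lowest located minimum. For the step as a whole the calculation has a reaction energy of -18.0 kcal/mol in free energy (harmonic, 1 atm) between the separate, relaxed molecules of the two sides at PBE0-D3(BJ)/def2-TZVP//B3LYP-D3(BJ)/def2-SVP in the gas phase.

B: And how high is the pass?

A: The step has to cross a barrier in free energy (harmonic, 1 atm) above the reactant at its lowest located minimum at PBE0-D3(BJ)/def2-TZVP//B3LYP-D3(BJ)/def2-SVP in the gas phase that comes to 33.7 kcal/mol. The blind forecast of 27.0 kcal/mol for the barrier in free energy (harmonic, 1 atm) above the reactant at its lowest located minimum at PBE0-D3(BJ)/def2-TZVP//B3LYP-D3(BJ)/def2-SVP in the gas phase came out 6.7 kcal/mol too low.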